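`COC(=O)C[N+:1](=[CH2:8])[O-:4].C[C:2]#[C:6]Br>>COC(=O)C[N:1]1[CH2:8][C:6](Br)=[C:2](C)[O:4]1`

`CC[N+:1](=[CH2:8])[O-:4].C[C:2]#[C:6]Br>>CC[N:1]1[CH2:8][C:6](Br)=[C:2](C)[O:4]1`

Taken from left to right as drawn, the one reaction is a 1,3-dipolar cycloaddition of a nitrone to an alkyne and so is the other.

The (methoxycarbonyl)methyl member and the ethyl member have one alkyne in common on the left-hand side, with a methyl group on C2, a bromine atom on C6 and a triple bond between these two carbons. Its partner in each is a nitrone: a methylene carbon, C8, doubly bonded to N1, and O4 singly bonded to N1, with a formal positive charge on N1 and a formal negative charge on O4. The right-hand side of each reaction holds one molecule, a five-membered ring of N1, C8, C6, C2 and O4, with no formal charges. Two bonds are new on that side, C8-C6 and O4-C2, and they join the two molecules of the left-hand side at both ends of the alkyne. C8-N1 drops to a single bond, and C6-C2 is a double bond on the right-hand side in place of the triple bond. No bond drawn on the left-hand side is gone altogether. The one group changed is the substituent on N1: a (methoxycarbonyl)methyl group in the (methoxycarbonyl)methyl member and an ethyl group in the ethyl member. On both sides of each reaction it sits directly on N1, an atom whose bonds change.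

Reaction energies are ranked with their signs, the more negative being the lower, and not ranked at 1.0 kcal/mol or less apart; a reaction energy is, for both members, the difference between the separate, relaxed molecules of the two sides, left-hand side subtracted from right-hand side; reactants and products keep the structures optimised at B3LYP-D3(BJ)/def2-SVP, where their harmonic frequencies are computed as well; the reaction energies compared come from the single level B3LYP-D3(BJ)/def2-SVP, for the gas phase; in the free energies the temperature is 298.15 K and each molecule is an ideal gas at 1 atm; where two molecules become one, the free motion of two is traded for vibration in one, and the entropy so lost puts the reaction energy in free energy above the electronic one. In electronic energy, -59.8 kcal/mol is computed as the reaction energy of the (methoxycarbonyl)methyl member, -55.0 kcal/mol as that of the ethyl member: the (methoxycarbonyl)methyl member is lower in reaction energy by 4.8 kcal/mol. In free energy the (methoxycarbonyl)methyl member shows a reaction energy of -42.3 kcal/mol, the ethyl member one of -39.2 kcal/mol, so that the (methoxycarbonyl)methyl member lies 3.1 kcal/mol lower. The difference, the ethyl member's reaction energy less the (methoxycarbonyl)methyl member's, is what a formal exchange would cost or give: the ethyl member's reaction forwards together with the (methoxycarbonyl)methyl member's backwards. From electronic energy to free energy, +17.5 kcal/mol is the shift of the (methoxycarbonyl)methyl member's reaction energy and +15.8 kcal/mol that of the ethyl member's; with its sign, the difference is +4.8 kcal/mol before and +3.1 kcal/mol after the change, 1.7 kcal/mol apart. For 299 pairs from 305 reactions of the class, signs aside, the median is 16.8 kcal/mol for a reaction energy's shift and 0.5 kcal/mol for a difference's change, and 1.1 kcal/mol bounds the change in eight pairs out of ten; a lower member can be named in electronic energy in 191 pairs: in free energy the same member is lower in 175, the other in none, and the call is too close in 16; this pair is part of that count. For one more pair from the class, estimate the difference in free energy by the one in electronic energy; eight times out of ten the two lie within 1.1 kcal/mol; the lower member stays the lower in 175 of 191 pairs that can be ranked; one reaction energy alone shifts by 16.8 kcal/mol in the median, at least double the 0.5 kcal/mol of a difference; whether the harmonic treatment is right in itself, these counts do not say. This pair's own difference changes by 1.7 kcal/mol between the two settings, outside the rule's 1.1 kcal/mol; in electronic energy as in free energy, the lower reaction energy belongs to the (methoxycarbonyl)methyl member.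

How often such an estimate holds was counted on some computed cases of the class; for further cases it may hold less often.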